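In `COC(=O)[CH:8]=[N+:1]=[N-:6].CC[C:9]#[C:4]C>>CC[C:9]1=[C:4](C)[N:6]=[N:1][C@H:8]1C(=O)OC` two bonds have to be made, C8-C9 and N6-C4. No bond has to be broken outright, yet the drawing changes elsewhere too: C8-N1 drops to a single bond, and C9-C4, a triple bond in `C[C:4]#[C:9]CC`, stands as a double bond in the product. C4 carries a methyl group and C9 an ethyl group, while C8 carries the ester group and one hydrogen. The new ring of the drawn product holds five atoms: C8, C9, C4, N6 and N1. The step drawn here, read from left to right, is a 1,3-dipolar cycloaddition of a diazo compound to an alkyne. The saddle point and the minima on both sides were optimised at B3LYP-D3(BJ)/def2-SVP, and each other level named below is a single point on those structures. At the saddle point the reacting atoms form a ring of five atoms, and the carbonyl group on C8 is s-trans, with its oxygen on the side of its bond to C8 away from the double bond C8-N1. How high does this saddle point stand above the two molecules, and what energy separates the two sides of the step? What do other levels give for those two numbers on the structures held fixed? Energies are given in electronic energy at B3LYP-D3(BJ)/def2-SVP in the gas phase and a barrier is counted from the separated molecules, unless something else is named. The reference value for the climb to this saddle point is a barrier that comes to 16.9 kcal/mol in electronic energy above the separated molecules at B3LYP-D3(BJ)/def2-SVP in the gas phase. Between `COC(=O)C=[N+]=[N-]` with `CC#CCC` and `CCC1=C(C)N=N[C@H]1C(=O)OC` the calculation finds a reaction energy that comes to -45.3 kcal/mol in electronic energy between the separate, relaxed molecules of the two sides at B3LYP-D3(BJ)/def2-SVP in the gas phase. The first single point keeps the functional of the reference, apart from the dispersion term, and changes the basis set. Its result for the climb is a barrier that comes to 23.2 kcal/mol in electronic energy above the separated molecules at B3LYP/6-31G(d)//B3LYP-D3(BJ)/def2-SVP in the gas phase. For the step as a whole it yields a reaction energy that comes to -41.1 kcal/mol in electronic energy between the separate, relaxed molecules of the two sides at B3LYP/6-31G(d)//B3LYP-D3(BJ)/def2-SVP in the gas phase. With B3LYP-D3(BJ)/def2-SVP as the reference, B3LYP/6-31G(d)//B3LYP-D3(BJ)/def2-SVP gives a barrier, counted from the separated molecules, that is 6.3 kcal/mol higher, in electronic energy in the gas phase. The next level keeps the basis set of the reference and changes the functional. This single point yields a barrier that comes to 16.7 kcal/mol in electronic energy above the separated molecules at PBE0-D3(BJ)/def2-SVP//B3LYP-D3(BJ)/def2-SVP in the gas phase. The two sides of the step stand apart by a reaction energy that comes to -53.4 kcal/mol in electronic energy between the separate, relaxed molecules of the two sides at PBE0-D3(BJ)/def2-SVP//B3LYP-D3(BJ)/def2-SVP in the gas phase. With B3LYP-D3(BJ)/def2-SVP as the reference, PBE0-D3(BJ)/def2-SVP//B3LYP-D3(BJ)/def2-SVP moves the barrier, counted from the separated molecules, by no more than 0.2 kcal/mol, in electronic energy in the gas phase: the two values count as about the same. Two levels remain, and they share one basis set, a different one from that of the reference. The first of them places the saddle point at a barrier that comes to 23.9 kcal/mol in electronic energy above the separated molecules at ωB97X-D/def2-TZVP//B3LYP-D3(BJ)/def2-SVP in the gas phase. Its value for the whole step is a reaction energy that comes to -46.4 kcal/mol in electronic energy between the separate, relaxed molecules of the two sides at ωB97X-D/def2-TZVP//B3LYP-D3(BJ)/def2-SVP in the gas phase. With B3LYP-D3(BJ)/def2-SVP as the reference, ωB97X-D/def2-TZVP//B3LYP-D3(BJ)/def2-SVP gives a barrier, counted from the separated molecules, that is 7.0 kcal/mol higher, in electronic energy in the gas phase. The last level, on the same basis set, gives a barrier that comes to 21.3 kcal/mol in electronic energy above the separated molecules at ωB97M-V/def2-TZVP//B3LYP-D3(BJ)/def2-SVP in the gas phase. For the two sides of the step the calculation has a reaction energy that comes to -48.3 kcal/mol in electronic energy between the separate, relaxed molecules of the two sides at ωB97M-V/def2-TZVP//B3LYP-D3(BJ)/def2-SVP in the gas phase. With B3LYP-D3(BJ)/def2-SVP as the reference, ωB97M-V/def2-TZVP//B3LYP-D3(BJ)/def2-SVP gives a barrier, counted from the separated molecules, that is 4.4 kcal/mol higher, in electronic energy in the gas phase.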